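`CN(C)C(=O)C[CH2:6][c:2]1[n:8][o:1][c:9](=O)[o:4]1>>CN(C)C(=O)C[CH2:6][N:8]=[C:2]=[O:4].O=[C:9]=[O:1]`

`O=[c:9]1[o:1][n:8][c:2]([CH2:6]CC2CCC2)[o:4]1>>O=[C:9]=[O:1].C1CC(C[CH2:6][N:8]=[C:2]=[O:4])C1`

The two reactions shown share their class: either one, taken from left to right as drawn, is a loss of carbon dioxide from a dioxazolone to an isocyanate (the Lossen type).

One group separates the two starting materials: the dimethylcarbamoyl member carries a dimethylcarbamoyl group where the cyclobutyl member carries a cyclobutyl ring. On the left of each arrow stands a single molecule, a five-membered ring made of C2, N8, O1, C9 and O4, with a carbonyl oxygen outside the ring on C9 and a two-carbon chain on C2, attached through the methylene C6. On the right stand two molecules: an isocyanate with the atoms in the sequence C6, N8, C2, O4, and carbon dioxide, built from C9, O1 and the carbonyl oxygen. In both members the right-hand side has one bond that the left-hand side lacks: C6-N8 forms. Three bonds are gone: C6-C2, N8-O1 and C9-O4 break. C2-O4 rises to a double bond, and O1-C9 rises to a double bond. The changed group sits further off on both sides of the arrow: it is bonded to the unlabelled methylene of the chain, and that methylene is bonded to C6, the nearest atom whose bonds change.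

Only the medium changes; the reaction energies stay electronic and at B3LYP-D3(BJ)/def2-SVP; a difference of 1.0 kcal/mol or less is too close to call; above that, the lower reaction energy is the more negative or less positive one; the structures of reactants and products were optimised once, in the gas phase, and both media use them; right-hand side less left-hand side, taken between the separate, relaxed molecules of the two sides: that is either member's reaction energy.

In the gas phase the dimethylcarbamoyl member shows a reaction energy of -38.9 kcal/mol, the cyclobutyl member one of -38.1 kcal/mol; neither is named as the lower, since 0.8 kcal/mol is too close to call.

The dimethylcarbamoyl member's reaction energy in a conductor-like polarizable continuum model of toluene amounts to -38.6 kcal/mol, the cyclobutyl member's to -37.5 kcal/mol, so that the dimethylcarbamoyl member lies 1.1 kcal/mol lower.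

The difference, the cyclobutyl member's reaction energy less the dimethylcarbamoyl member's, is itself a reaction energy: that of a formal exchange, the cyclobutyl member's reaction run forwards and the dimethylcarbamoyl member's run backwards.

On going from the gas phase to the conductor-like model of toluene the reaction energy of the dimethylcarbamoyl member shifts by +0.3 kcal/mol, the one of the cyclobutyl member by +0.6 kcal/mol; the difference between the two changes by 0.3 kcal/mol, from +0.8 kcal/mol to +1.1 kcal/mol.

For this class the count runs over 269 pairs, which draw on 190 reactions: this change of medium shifts a reaction energy by 0.6 kcal/mol and the difference within a pair by 0.1 kcal/mol, median sizes; in eight pairs out of ten the difference changes by at most 0.3 kcal/mol; a lower member is named in the gas phase in 104 pairs; in the conductor-like model of toluene that member stays lower in 100, gives way in none, and the call is too close in 4; this pair was itself counted.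

For one more pair from the class, the difference in the conductor-like model of toluene can be put equal to the one in the gas phase, a rule that is off by 0.3 kcal/mol or less eight times out of ten; the lower member stays the lower in 100 of 104 pairs that can be ranked; the 0.1 kcal/mol of a difference compares with 0.6 kcal/mol for a reaction energy on its own: at least double; the accuracy of the continuum model is not what these counts test.

In this pair the difference changes by 0.3 kcal/mol, within the rule's 0.3 kcal/mol; and a ranking is possible in the conductor-like model of toluene (the dimethylcarbamoyl member lower) but not in the gas phase.

How often such an estimate holds was counted on some computed cases of the class; for further cases it may hold less often.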